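Student: Which bonds change when this anion gives up its chloride, and in what sequence?

Tutor: Let us begin with the reactant itself, `CC(C)C[C:1](C)(C)[C:9](=O)[N-:4][Cl:5]`, and read it atom by atom. C1 carries two methyl groups, an isobutyl chain and the carbonyl carbon C9. It has four carbon neighbours, so it bears no hydrogen. C9 holds a double bond to oxygen and a single bond to N4. N4 bears the formal negative charge and a single bond to Cl5. So the atoms to watch are C1, C9, N4 and Cl5, and C1 has no bond to N4 here.

Now the whole step as drawn: `CC(C)C[C:1](C)(C)[C:9](=O)[N-:4][Cl:5]>>CC(C)C[C:1](C)(C)[N:4]=[C:9]=O.[Cl-:5]`.

As drawn, from left to right, this step is a Hofmann rearrangement of an N-haloamide anion to an isocyanate and a halide ion.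

Compare the two sides atom by atom. C1-N4 forms. C1-C9 breaks, and N4-Cl5 breaks, which leaves chloride as a free ion with the negative charge. C9-N4 rises to a double bond. The neutral product holds C1 on N4, with N4 double-bonded to C9 and C9 double-bonded to oxygen. Count the neighbours of N4: in the reactant they are C9 and Cl5, in the neutral product C9 and C1. The isobutyl chain and the two methyl groups stand the same on both sides of the arrow, so the change is confined to the labelled atoms.

To follow these bonds along the path we need two conventions. Unless the sentence names something else, read every energy as electronic energy at B3LYP-D3(BJ)/ma-def2-SVP (with p functions on hydrogen) in a conductor-like polarizable continuum model of water and every barrier as measured from the minimum at the reactant end of the path; the geometries were optimised in that medium too. By bond order is meant the Wiberg bond order in the IAO basis, by charge the IAO charge.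

Look at N4 and its neighbours C1 and Cl5: at 1% of the stretch of the path in which the bonds change, the electronic energy at B3LYP-D3(BJ)/ma-def2-SVP (with p functions on hydrogen) in a conductor-like polarizable continuum model of water is 3.9 kcal/mol above the minimum at the reactant end of the path, with C1-N4 at 2.40 Å (bond order 0.03), C1-C9 at 1.60 Å (0.85), N4-Cl5 at 1.98 Å (0.83).

Where does the transition state lie? The transition state lies at 31% of the stretch of the path in which the bonds change.

How high is it? The calculation gives a barrier of 12.3 kcal/mol at B3LYP-D3(BJ)/ma-def2-SVP (with p functions on hydrogen) in a conductor-like polarizable continuum model of water, in electronic energy, above the minimum at the reactant end of the path. Beside it stands a barrier of 20.5 kcal/mol at ωB97M-V/def2-TZVP//B3LYP-D3(BJ)/ma-def2-SVP (with p functions on hydrogen) in a conductor-like polarizable continuum model of water, in electronic energy, above the minimum at the reactant end of the path.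

How far have the three bonds come at that point? The three forming and breaking bonds have made 41% of their change in bond order at the transition state, on average: by that measure (under 40% early, over 60% late) it is central; where it lies on the way, in per cent of the stretch, is another measure.

Do the bonds change together or one after the other? Along the path C1-C9 changes before C1-N4, and along the path N4-Cl5 changes before C1-N4. The path runs in one stage.

Where does each bond reach its midpoint? N4-Cl5 is half changed at 27% of the stretch of the path in which the bonds change, C1-C9 is half changed at 36% of that stretch, and C1-N4 is half changed at 61% of that stretch.

Now look again at C1, N4 and Cl5: at 49% of the stretch of the path in which the bonds change, the electronic energy at B3LYP-D3(BJ)/ma-def2-SVP (with p functions on hydrogen) in a conductor-like polarizable continuum model of water is 5.4 kcal/mol above the minimum at the reactant end of the path, with C1-N4 at 2.11 Å (bond order 0.37), C1-C9 at 2.00 Å (0.27), N4-Cl5 at 2.60 Å (0.08).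

From the point at 49% of that stretch the energy has 55.8 kcal/mol yet to fall to the minimum at the product end of the path. The whole step has a reaction energy of -50.4 kcal/mol at B3LYP-D3(BJ)/ma-def2-SVP (with p functions on hydrogen) in a conductor-like polarizable continuum model of water, in electronic energy, between the minima at the two ends of the path. On the same geometries the more reliable ωB97M-V/def2-TZVP gives this step a reaction energy of -42.5 kcal/mol.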